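`CC1(C)C(=O)[CH:6]=[CH:7][N:5]1O`

Let us start with the little ring on the board: three atoms, N5, C6 and C7. In the reactant, `CC1(C)C(=O)[CH:6]=[CH:7][N:5]1O`, N5 is bonded to C7, and C7 is joined to C6 by the drawn double bond. The two ends, N5 and C6, have nothing between them. N5 also carries the hydroxyl group and sits next to the carbon with the two methyl groups, while C6 is attached to the carbonyl carbon. All of these atoms belong to the five-membered ring.

Now the product, `CC1(C)C(=O)[C@@H:6]2[CH-:7][N@+:5]12O`. The bond N5-C6 forms, so the three atoms become a closed ring fused onto a four-membered one. As drawn, N5 now carries a formal positive charge, and C7 carries a formal negative charge. C7-C6 drops to a single bond in the drawing. That is the whole list of changes: one new bond and one bond that goes down in order.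

What do we want to know, then? How high is the way from the one structure to the other? Where on the way does the transition state lie? Does the path run in one piece, or does it pause somewhere? And how far apart are N5 and C6 at the points that we can look at?

We need our conventions on the board, and then we walk. On the energies, what follows is electronic energy at B3LYP-D3(BJ)/def2-SVP in the gas phase wherever nothing else is named, with each barrier counted from the minimum at the reactant end of the path. On the bonding, bond orders are Wiberg bond orders in the IAO basis.

We begin on the reactant side of the stretch and look at the gap between nitrogen and the carbon next to the carbonyl group. The calculation gives us a point there: 24% into the stretch of the path in which the bonds change, the electronic energy at B3LYP-D3(BJ)/def2-SVP in the gas phase stands at 90.5 kcal/mol above the minimum at the reactant end of the path; N5-C6 is 1.91 Å long (bond order 0.31).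

The next thing to ask is where the new bond reaches the middle of its change. According to the calculation, N5-C6 is half changed at 46% of the stretch of the path in which the bonds change. And where is the top? In the calculation, the transition state lies at 57% of that stretch. As for how we name that position, judged by how far the bond changes have come, the transition state is late.

At the top itself we write down the height. The calculation gives a 98.1 kcal/mol barrier in electronic energy above the minimum at the reactant end of the path at B3LYP-D3(BJ)/def2-SVP in the gas phase. Beside it, on the same geometries, it gives a 96.6 kcal/mol barrier in electronic energy above the minimum at the reactant end of the path at ωB97M-V/def2-TZVP//B3LYP-D3(BJ)/def2-SVP in the gas phase.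

On the question of a pause along the way, the path runs in one stage.

Now we step over to the product side and look once again at the same pair of atoms, at their distance, at the bond order between them, and at the energy that belongs to that geometry. The calculation places a point there: 78% into the stretch of the path in which the bonds change, the electronic energy at B3LYP-D3(BJ)/def2-SVP in the gas phase stands at 95.7 kcal/mol above the minimum at the reactant end of the path; N5-C6 is 1.66 Å long (bond order 0.73).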